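`C1CC([C:4](=[CH2:9])/[CH:5]=[CH:3]\[CH3:2])C1`

Read from the structures, a cyclobutyl group sits on C4 and a methyl carbon, C2, sits on C3 in the reaction `C1CC([C:4](=[CH2:9])/[CH:5]=[CH:3]\[CH3:2])C1>>C1CC(/[C:4]([CH3:9])=[CH:5]/[CH:3]=[CH2:2])C1`. As drawn, from left to right, this step is a [1,5]-sigmatropic hydrogen shift. The reactant `[CH2:9]=[C:4](/[CH:5]=[CH:3]\[CH3:2])C1CCC1` is a conjugated diene built on a chain of five carbons: C9, C4, C5, C3 and C2. C9 is a terminal methylene carbon that bears two hydrogens and is joined to C4 by a double bond. C4 carries no hydrogen; its three neighbours are C9, C5 and one carbon of the cyclobutyl group. That group is a ring of four carbons, and it stays intact from left to right. C5 and C3 bear one hydrogen each and share the other double bond of the diene. As drawn, C4 and C2 stand cis across the C3-C5 double bond. C2 is the saturated end of the chain, with three hydrogens, and H2 is one of them. H2 changes carbon between the two ends of the chain: the H2-C2 bond breaks and the H2-C9 bond forms. The double bonds change places along the same chain: C4-C9 drops to a single bond, C3-C5 drops to a single bond, C5-C4 rises to a double bond and C2-C3 rises to a double bond. In the product `[CH2:2]=[CH:3]/[CH:5]=[C:4](\[CH3:9])C1CCC1`, C9 is a methyl group on C4, and C2 is a terminal methylene carbon with two hydrogens, double-bonded to C3. As drawn, the new C5-C4 double bond has C3 cis to C9 and trans to the cyclobutyl group. The geometries come from B3LYP-D3(BJ)/def2-SVP; the barriers, electronic energies in the gas phase, count from the reactant at its lowest located minimum. At B3LYP-D3(BJ)/def2-SVP this step's barrier is 33.3 kcal/mol, at ωB97M-V/def2-TZVP 37.7 kcal/mol: a move by +4.4 kcal/mol. Of its class 502 steps are computed alike: for them that move has a median of +3.3 kcal/mol, and eight of ten lie between +0.8 kcal/mol and +4.5 kcal/mol: this step lies inside that span. For a next step of this class computed alike: add the class's median to the barrier at B3LYP-D3(BJ)/def2-SVP and allow for 2.5 kcal/mol: so near the sum came to the barrier at ωB97M-V/def2-TZVP in eight of ten or more of these steps. For this step too the sum came within the allowance: 36.6 kcal/mol, 1.1 kcal/mol from its barrier at ωB97M-V/def2-TZVP.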